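I begin with the drawing: `CC(=O)O[C:3]1=[CH:9][C:4](=O)[C@H:1]1C>>CC(=O)O/[C:3]([CH:9]=[C:4]=O)=[CH:1]\C`. The left structure holds a four-membered ring. C4 is the ring carbonyl carbon. Its neighbour C1 carries a methyl group and a hydrogen. C3 carries the acetoxy group through its oxygen, and C9 carries a hydrogen. C3 and C9 share the ring double bond.

The step drawn here, read from left to right, is an electrocyclic ring opening of a cyclobutenone to a vinylketene.

I compare the two sides. C4-C1 is the one bond that breaks. C4-C9 rises to a double bond. C3-C1 rises to a double bond. C9-C3 drops to a single bond.

I fix my terms now: by bond order is meant the Wiberg bond order in the IAO basis, by charge the IAO charge, at B3LYP-D3(BJ)/def2-SVP.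

That gives me my questions. How long is the breaking bond at the transition state? How far has each of these bonds gone there? Where does that point lie between the two ends? Does charge shift on the two atoms that part? How high is the climb, and where does the step end?

I take the breaking bond. The calculation has a C4-C1 distance of 1.57 Å at the reactant end of the path and then a C4-C1 distance of 2.11 Å at the transition state.

Now the bond orders. At this point on the path I have C4-C1 with a bond order of 0.41. C4-C1 has made 56% of its change in bond order. The three remaining bonds stand as C4-C9 with a bond order of 1.35, C3-C1 with a bond order of 1.29 and C9-C3 with a bond order of 1.34.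

So I can place it. This is a central transition state. The path runs in one stage.

Next, the two atoms that part. The reactant has 0.37 e on C4 at the reactant end of the path and -0.16 e on C1. The transition state has 0.39 e on C4 at the transition state and -0.23 e on C1.

Now I turn to the energy. Energies are given in free energy (harmonic, 1 M) at ωB97M-V/def2-TZVP//B3LYP-D3(BJ)/def2-SVP in the gas phase and a barrier is counted from the minimum at the reactant end of the path, unless something else is named. The climb comes out as a 24.4 kcal/mol barrier above the minimum at the reactant end of the path, in free energy (harmonic, 1 M) at ωB97M-V/def2-TZVP//B3LYP-D3(BJ)/def2-SVP in the gas phase.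

One thing remains, the end of the step. The open chain closes the path with a reaction energy of -0.9 kcal/mol between the minima at the two ends of the path, in free energy (harmonic, 1 M) at ωB97M-V/def2-TZVP//B3LYP-D3(BJ)/def2-SVP in the gas phase.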